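Which groups sit on or next to the reacting atoms? The step is drawn as `CO[C:5](=O)[C@@:9]1(C)[CH:6]=[CH:1][C:4](c2ccccc2F)=[CH:7]1>>CO[C:5](=O)[C@@H:6]1[C:9](C)=[CH:7][C:4](c2ccccc2F)=[CH:1]1`. The step drawn here, read from left to right, is a [1,5]-sigmatropic shift of an acyl group around a cyclopentadiene ring.

What does the reactant carry at the atom that gives up the migrating group? C9 is a saturated ring carbon with four carbon neighbours: the methyl group, the carbonyl carbon C5 of the methyl ester, and the ring atoms C6 and C7. C5 bears a carbonyl oxygen and a methoxy group, and both stay on it in the product.

What stands beside C9 in the ring? C6 and C7 each carry one hydrogen. C6 is doubly bonded to C1, and C7 is doubly bonded to C4. C1 carries one hydrogen. C4 carries an aryl group: a phenyl ring with a fluorine on the carbon ortho to the bond that joins it to C4. C4 is bonded to neither C9 nor C6; it is joined to C9 through C7 and to C6 through C1.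

How large is the carbocycle? It has five carbon atoms in the reactant and five in the product.

Which bonds change at the migrating group? The bond C5-C9 breaks. The new bond C5-C6 forms in the same step, and it joins C5 to a ring neighbour of its old partner. One bond forms and one breaks, and the ester group stays whole.

What becomes of the bonds inside the ring? C9-C7 rises to a double bond, and C1-C4 rises to a double bond. C6-C1 drops to a single bond, and C4-C7 drops to a single bond.

What does the product carry at the same atoms? C6 is now the saturated ring carbon, and it bears the ester group beside the hydrogen it had from the start. C9 keeps its methyl group and is now doubly bonded to C7. C4 keeps its aryl group and is now doubly bonded to C1.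

At B3LYP-D3(BJ)/def2-SVP in the gas phase: electronic energies, counted from the minimum at the reactant end of the path; a bond's progress is the share made of its change in Wiberg bond order between the path's two ends. The step has a barrier of 28.3 kcal/mol and a reaction energy of -3.5 kcal/mol. The saddle point has C5-C6 at 1.89 Å (bond order 0.42) and C5-C9 at 1.90 Å (bond order 0.42).

The 184 steps of its class, computed alike, have a median of 49% for how far the two forming and breaking bonds have come at the saddle point, and eight of ten lie between 48% and 52%; here it is 49% on the mean: this step lies at that median. These steps split at their median reaction energy, -2.7 kcal/mol: the half with the lower reaction energies has its saddle points at a median of 49%, the other half at 50%: within a point of each other: in this class the two halves do not part; this step is of the half with the lower reaction energies. Taken class by class, 167 classes computed alike: the classes' saddle points lie at a median of 26% in the third with the most downhill median reaction energies (-107.9 kcal/mol to -35.0 kcal/mol), 39% in the middle third, 51% in the third at the uphill end (-7.8 kcal/mol to +38.4 kcal/mol); this step's class, at -2.7 kcal/mol, belongs to the last third; for related steps textbooks know this direction, the more downhill the earlier the saddle point, as the Hammond postulate. A next step of this step's class has 3 points to allow for around the class's median: eight of ten or more of its steps keep within that.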